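On seeing `C[C:8](=O)[C:7](C)(C)[C@@H:4]1O[CH2:3]1` beside `C[C:8](=O)[CH2:3]O[CH:4]=[C:7](C)C`, the forecaster pictured the acetyl carbon held partly by both of its carbon partners at once. It reasoned that the whole change would run through a single transition state, since no proton and no catalyst takes part.

The drawn structures show what has to change. In the reactant C8 is the carbonyl carbon of the acetyl group and is bonded to C7, a carbon that carries two methyl groups. C7 is bonded to C4, and C4 shares a three-membered ring with C3 and an oxygen atom. In the product C3-C8 forms, C7-C8 breaks and C4-C3 breaks. C7-C4 rises to a double bond. The oxygen atom is bonded to C3 and to C4 on both sides. The reacting atoms C3, C4, C7 and C8 make up a ring of four atoms at the transition state.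

The forecaster expected the product to lie below the reactant, because the small ring would be gone. It reasoned that this should pull the transition state toward the reactant side. It also argued that the migration would be geometrically awkward, so that the reorganisation should resist that pull. The forecaster concluded that the transition state would be central. The same awkwardness was thought to stretch both partial bonds to the migrating carbon, and the forecaster expected the forming one to be the longer of the two. To the forecaster a four-centre shift of a carbon group should cost a high barrier, even with a carbonyl group that could take up some electron density.

The geometry comes before the energies. The calculation places C3-C8 at 2.01 Å and C7-C8 at 1.86 Å and C4-C3 at 1.86 Å at the transition state. On the two bonds to the migrating carbon: C3-C8 at the transition state, 2.01 Å, is longer than C7-C8, 1.86 Å. For what follows, the bond orders are of Wiberg's kind, in the IAO basis and the charges are IAO charges, at B3LYP-D3(BJ)/def2-SVP on the data set's geometries. The calculation gives a bond order of 0.47 for C3-C8 at the transition state, a bond order of 0.54 for C7-C8 and a bond order of 0.32 for C4-C3. The bond that becomes the alkene shows a bond order of 1.19 for C7-C4. On how far each has come: C3-C8 has made 49% of its change in bond order, and C7-C8 has made 43% of its change in bond order. For the ring bond, C4-C3 has made 68% of its change in bond order. On the two breaking bonds: at the transition state, C7-C8 is less advanced than C4-C3. The calculation also gives a synchronicity of 0.86 at the transition state, and on average the three forming and breaking bonds stand at 53% of their change in bond order at the transition state.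

A convention is needed for the energies: unless something else is named, an energy here is an electronic energy at B3LYP-D3/TZVP in the gas phase, and a barrier is counted from the reactant as the data set optimised it on its own. The RGD1 data set gives the energies, at B3LYP-D3/TZVP; ours, on the set's geometries, are the bond orders and charges, at B3LYP-D3(BJ)/def2-SVP; the set assigned the saddle point to this reaction with a trained classifier, and it reports no path followed from it at a DFT level. The calculation gives a 71.8 kcal/mol barrier in electronic energy at B3LYP-D3/TZVP in the gas phase (above the reactant as the data set optimised it on its own). Between the two sides it gives a reaction energy of -9.0 kcal/mol in electronic energy at B3LYP-D3/TZVP in the gas phase (between the molecules of the two sides, each as the data set optimised it on its own). For the way back it gives a reverse barrier in electronic energy at B3LYP-D3/TZVP in the gas phase (above the product as the data set optimised it on its own) that comes to 80.8 kcal/mol.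

The verdicts can now be taken item by item. On the position of the transition state: the blind forecast that the transition state would be central holds: this is a central transition state. On the forming bond: the blind forecast of 2.20 Å for C3-C8 at the transition state was 0.19 Å too long. On the breaking bond to the acetyl carbon: the forecast of 2.05 Å for C7-C8 was 0.19 Å too long. On the barrier: the blind forecast of 53.0 kcal/mol for the barrier in electronic energy at B3LYP-D3/TZVP in the gas phase (above the reactant as the data set optimised it on its own) was 18.8 kcal/mol too low.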